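`[H]/N=[C:4](\N)[N:9]=[C:3](N)[NH2:1]`

Look at the ring of four reacting atoms that the saddle point draws: N1, C3, N9 and C4. You can find all four in the starting molecule, `[H]/N=[C:4](\N)[N:9]=[C:3](N)[NH2:1]`. C3 carries the amino group N1 and is joined to the bridging nitrogen N9. N9 in turn is joined to C4, the carbon that also holds an imine nitrogen and an amino group.

What has to happen for this chain to fall into two molecules? Read it off the whole step, `[H]/N=[C:4](\N)[N:9]=[C:3](N)[NH2:1]>>N[C:3]#[N:9].N=[C:4](N)[NH2:1]`. The bond C4-N1 forms, so the amino group ends up on the other carbon. The bond C3-N1 breaks, and the bond C4-N9 breaks too. That makes one new bond and two that are given up. What is left of the C3 end is `[N:9]#[C:3]N`, where N9 stays with C3. The C4 end, now with N1 attached, is `N=C(N)N`. In short, an amino group is handed across from one carbon to the other while the bridge between them is cut.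

Now the questions you cannot answer from a drawing. How high is the saddle point above the starting molecule? Do the two fragments lie above or below it? And how far does each answer depend on the level at which you ask?

Before any energy, fix the convention: what follows is electronic energy at B3LYP-D3(BJ)/def2-SVP in the gas phase wherever nothing else is named, with each barrier counted from the minimum at the reactant end of the path. The geometries, the saddle point's and those of the minima on both sides, were optimised at that same level. There the climb comes out as an 87.1 kcal/mol barrier in electronic energy above the minimum at the reactant end of the path at B3LYP-D3(BJ)/def2-SVP in the gas phase. For the fragments against the starting molecule, the calculation finds a reaction energy of 23.1 kcal/mol in electronic energy between the minima at the two ends of the path at B3LYP-D3(BJ)/def2-SVP in the gas phase.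

Every other level is a single point on those geometries, and you can take them one by one. Begin with the level whose name stands closest to the geometry's own. It yields an 87.5 kcal/mol barrier in electronic energy above the minimum at the reactant end of the path at B3LYP/def2-SVP//B3LYP-D3(BJ)/def2-SVP in the gas phase. Against the geometry's own level, going from B3LYP-D3(BJ)/def2-SVP to B3LYP/def2-SVP//B3LYP-D3(BJ)/def2-SVP, in electronic energy in the gas phase, moves the barrier, counted from the minimum at the reactant end of the path, by 0.4 kcal/mol, which counts as about the same. Its energy balance is a reaction energy of 22.4 kcal/mol in electronic energy between the minima at the two ends of the path at B3LYP/def2-SVP//B3LYP-D3(BJ)/def2-SVP in the gas phase.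

What about the two remaining levels? Here is one of them: going from B3LYP-D3(BJ)/def2-SVP to M06-2X/def2-TZVP//B3LYP-D3(BJ)/def2-SVP, in electronic energy in the gas phase, lowers the barrier, counted from the minimum at the reactant end of the path, by 3.9 kcal/mol. The result is an 83.2 kcal/mol barrier in electronic energy above the minimum at the reactant end of the path at M06-2X/def2-TZVP//B3LYP-D3(BJ)/def2-SVP in the gas phase. Beside it stands a reaction energy of 19.8 kcal/mol in electronic energy between the minima at the two ends of the path at M06-2X/def2-TZVP//B3LYP-D3(BJ)/def2-SVP in the gas phase.

That leaves one level. For the two ends of the path you get a reaction energy of 20.3 kcal/mol in electronic energy between the minima at the two ends of the path at ωB97M-V/def2-TZVP//B3LYP-D3(BJ)/def2-SVP in the gas phase. The saddle point itself shows an 82.3 kcal/mol barrier in electronic energy above the minimum at the reactant end of the path at ωB97M-V/def2-TZVP//B3LYP-D3(BJ)/def2-SVP in the gas phase. And the shift? Going from B3LYP-D3(BJ)/def2-SVP to ωB97M-V/def2-TZVP//B3LYP-D3(BJ)/def2-SVP, in electronic energy in the gas phase, lowers the barrier, counted from the minimum at the reactant end of the path, by 4.8 kcal/mol.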